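`[CH2:1]1[CH2:6][CH2:5][CH2:2][CH2:3][C:4]1([N:8](C(c1cnccc1)=O)CC(C)(C)C)[C:7](NCC=C)=O`

Ring carbon C4 carries both large substituents: the amide carbon C7, whose nitrogen bears an allyl group, and the amide nitrogen N8, which bears a neopentyl group and a carbonyl group joined to a pyridine ring. The molecule is this: `[CH2:1]1[CH2:6][CH2:5][CH2:2][CH2:3][C:4]1([N:8](C(c1cnccc1)=O)CC(C)(C)C)[C:7](NCC=C)=O`. The step is a cyclohexane ring passing out of its chair. The moving part is the ring C4-C3-C2-C5-C6-C1, in which C4 is the only substituted member, C1 and C3 flank it, and C5 lies across the ring from it. Every other ring member is a methylene carbon, and no bond forms or breaks along the path. The origin of both geometries and energies is OrbMol v2, which is a neural network potential. The drawing leaves these questions open. Which of C7 and N8 stands axial on C4 at the start? What form does the ring reach at the end? How deeply is the ring puckered at each point? What barrier does the ring cross, and where does the final form lie against the start? In the chair, C7 on C4 is axial and N8 on C4 is equatorial. The path starts from this chair, which need not be the lower one. The potential approximates ωB97M-V/def2-TZVPD. From the chair the ring goes over to a boat-like form. The ring's puckering amplitude reads 0.60 Å at the top, against 0.55 Å in the chair and 0.75 Å in the boat-like form. The scale is gas-phase electronic energy, from the starting minimum. The ring crosses a 7.6 kcal/mol barrier. The path started from one starting conformer. Counted from the start, the final form is 2.3 kcal/mol higher. The final form faces a barrier of 5.3 kcal/mol for the way back. The step ends short of the other chair, which was left out.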